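`NC(N)C[CH3:8].O=[C:5]=[O:4]`

The carbon C8 of `NC(N)C[CH3:8]` is the methyl end of a three-carbon chain: it bears three hydrogens, H8 among them, and its sole carbon neighbour is a methylene group. That methylene group links C8 to the other end of the chain, a carbon that carries two amino groups and one hydrogen. Neither amino group stands on or next to C8; each nitrogen lies three bonds from it. The other reactant, `O=[C:5]=[O:4]`, is carbon dioxide: its central carbon C5 bears no hydrogen and has two double bonds to oxygen, one to the labelled O4 and one to an oxygen without a label. The whole change is `NC(N)C[CH3:8].O=[C:5]=[O:4]>>NC(N)C[CH2:8][C:5](=O)[OH:4]`. Its class: steps of two public data sets, computed anew, in which bonds between the same elements form, break and change their order in the same pattern. None of the three species as drawn carries a formal charge. Two bonds form: C8-C5 joins the methyl carbon to the carbon of carbon dioxide, and O4-H8 joins the labelled oxygen to the hydrogen taken from the methyl group. One bond breaks, C8-H8. In the same step C5-O4 drops to a single bond, and the other carbon-oxygen bond of C5 stays double as drawn. At the saddle point the reacting atoms form a ring of four atoms, in the order C8, C5, O4, H8. The unlabelled oxygen and the methylene group stand outside that ring, attached to C5 and C8 respectively. In the product `NC(N)C[CH2:8][C:5](=O)[OH:4]`, C5 heads a carboxylic acid group, with O4 as its hydroxyl oxygen bearing H8, and C8 is a methylene carbon bearing two hydrogens and C5. The carbon with the two amino groups keeps all its substituents, and the chain now has four carbons. On geometries from B3LYP-D3(BJ)/def2-SVP throughout: electronic energies in the gas phase, with barriers from the separated molecules. The barrier of this step: 78.5 kcal/mol at B3LYP/def2-SVP; 75.0 kcal/mol at B3LYP-D3(BJ)/def2-SVP; the move, -3.5 kcal/mol. In its class, 89 steps computed alike, the same change comes to -4.8 kcal/mol in the median and to between -6.6 kcal/mol and -3.8 kcal/mol in eight of ten: this step lies over the upper end of that span. In eight of ten or more of these steps the class's median, added to the barrier at B3LYP/def2-SVP, gave the barrier at B3LYP-D3(BJ)/def2-SVP to within 1.8 kcal/mol: on a next step of the class computed alike allow for that much. On this step itself 78.5 kcal/mol with the median added gives 73.7 kcal/mol, 1.3 kcal/mol from the 75.0 kcal/mol at B3LYP-D3(BJ)/def2-SVP: within that allowance; the allowance is the longer of the span's two sides, so a step beyond the span's nearer end can still lie within the allowance; taken as it is, the barrier at B3LYP/def2-SVP misses that at B3LYP-D3(BJ)/def2-SVP by 3.5 kcal/mol; this step is one of the 89 steps counted.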